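`C[S@@:5](=[O:2])[C:6](C)(C(C#N)C#N)[CH3:7]`

Note to self, start from the drawing: on the sulfur S5 sit a methyl group and the oxygen O2, and next to S5 stands C6, which carries a methyl group, a dicyanomethyl group and the methyl carbon C7 with its hydrogen H7. The reaction as drawn: `C[S@@:5](=[O:2])[C:6](C)(C(C#N)C#N)[CH3:7]>>C[S:5][OH:2].C[C:6](C(C#N)C#N)=[CH2:7]`. The step drawn here, read from left to right, is a sulfoxide syn elimination. The reactant, `C[S@@:5](=[O:2])[C:6](C)([CH3:7])C(C#N)C#N`, has a stereocentre at S5, and one molecule splits into two products, `C[S:5][OH:2]` and `[CH2:7]=[C:6](C)C(C#N)C#N`. H7 passes from C7 to O2: H7-C7 breaks and H7-O2 forms. C6-S5 breaks in the same step, and that cut separates the sulfur fragment from the carbon skeleton. C7-C6 rises to a double bond, which makes C7 a methylene end in the alkene. The first product is methanesulfenic acid. Its sulfur-oxygen bond is drawn single, where the reactant has it double, and its S5 has just two neighbours, the methyl carbon and O2, with no stereocentre left there. All barriers rest on electronic energies from B3LYP-D3(BJ)/def2-SVP; every barrier is taken from the reactant at its lowest located minimum; the geometries are those optimised in the gas phase, and a solvent model enters by single-point energies on them. For this step the calculation gives a barrier of 23.9 kcal/mol in the gas phase and of 24.9 kcal/mol in a conductor-like polarizable continuum model of acetonitrile: the change of medium shifts the barrier by +1.0 kcal/mol. With 127 steps of this class counted, the barrier shifts by a median of +2.0 kcal/mol, in eight of ten steps by +0.8 kcal/mol to +3.0 kcal/mol; this step, itself counted, lies within that span. Should a further step of the class come up, its barrier in the gas phase plus 2.0 kcal/mol stands for the one in the conductor-like model of acetonitrile; the margin on that is 1.2 kcal/mol, the span's greatest distance from the median; such a margin leaves the continuum model's own error aside; with 1.2 kcal/mol of margin on 2.0 kcal/mol, eight cases of ten share the sign of the shift, while its size runs from +0.8 kcal/mol to +3.0 kcal/mol: which way is settled, how far is not. Carried out on this step, the rule gives 23.9 kcal/mol plus 2.0 kcal/mol, that is 25.9 kcal/mol; the calculation in the conductor-like model of acetonitrile gives 24.9 kcal/mol; the gap, 1.0 kcal/mol, lies inside the margin; the barrier in the gas phase, left as it is, lies just as far from the value computed in the conductor-like model of acetonitrile, 1.0 kcal/mol. On the same geometries the more reliable ωB97M-V/def2-TZVP gives this step a gas-phase barrier of 35.2 kcal/mol.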